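The question is which bonds change in the reaction `CC(=O)c1ccc([C@H:2]2[CH:6]=[CH:5][CH2:3]2)cc1>>CC(=O)c1ccc(/[CH:2]=[CH:6]/[CH:5]=[CH2:3])cc1` and how high its barrier stands.

Begin with the groups on the reacting atoms. C2 is the ring carbon that bears one hydrogen and an aryl ring, and that aryl ring carries an acetyl group para to C2. C3, bonded to C2 in the four-membered ring, is a methylene carbon with two hydrogens and no substituent. C6 and C5 are the two alkene carbons, each with one hydrogen; C6 is bonded to C2, and C5 to C3. The reactant is thus a cyclobutene with its aryl group on C2, one of its two saturated carbons and a stereocentre as drawn.

The acetyl group and the aryl ring appear unchanged on both sides of the arrow, and every hydrogen stays on its carbon. Reactant and product are isomers, and all the change lies in the four ring carbons. Reading the product from the aryl ring gives the chain C2, C6, C5, C3, with C2 and C3 at its two ends and with no bond between them. C2-C3 breaks, and the ring is lost with it. C2-C6 rises to a double bond. C5-C3 rises to a double bond. C6-C5 drops to a single bond. Every ring carbon of the reactant thus stands at two of the four changing bonds. C2 stops being a stereocentre, and the double bond at C2-C6 is drawn trans, with the aryl ring and C5 on opposite sides. The product is a diene with the acetylphenyl group at one terminus and a methylene group at the other, and the aryl ring stands in conjugation with the diene.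

Each number in a solvent rests on single points at the gas-phase geometries, in electronic energy at B3LYP-D3(BJ)/def2-SVP, and is set against the gas phase; the barrier is counted from the minimum at the reactant end of the path; up to 0.5 kcal/mol counts as about the same. The calculation finds a barrier of 27.5 kcal/mol in the gas phase. For acetonitrile, the conductor-like model lowers the barrier by 0.2 kcal/mol; SMD raises it by 0.3 kcal/mol: both count as about the same as in the gas phase. For toluene, the conductor-like model lowers the barrier by 0.1 kcal/mol; SMD raises it by 0.4 kcal/mol: both count as about the same as in the gas phase. Acetonitrile and toluene leave the barrier about where the other does, 0.1 kcal/mol apart, both in the conductor-like model. Charges are IAO charges. The labelled atoms are C2, C3, C5 and C6, the ring carbons of the reactant as drawn, and at them C2-C3 breaks, C2-C6 and C5-C3 rise to double bonds, and C6-C5 drops to a single bond. At the transition state the labelled atoms bear about as much charge, signs aside, as at the reactant end of the path. In every 100 steps computed alike whose labelled atoms bear about as much charge, signs aside, at the transition state, acetonitrile in the conductor-like model lowers the barrier in 54, raises it in 13 and leaves it about the same in 33: this step belongs to the 33 with about the same barrier; in SMD acetonitrile leaves this step's barrier about the same.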